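Student: In `C[C:2]1(C)[S:5][CH:6]=[CH:1][CH:3]=[C:8]1c1ncco1>>C[C:2](C)=[C:8](c1ncco1)/[CH:3]=[CH:1]\[CH:6]=[S:5]`, what does each side look like, and what becomes of the bonds of the ring?

Tutor: Start at the reacting atoms. C2 carries two methyl groups and is bonded to S5 and C8, and its neighbour C8 carries an oxazole ring, attached through the ring carbon that lies between the ring nitrogen and the ring oxygen. As drawn, from left to right, this step is a six-electron ring opening of a 2H-thiopyran, in which the bond from sulfur to the saturated ring carbon breaks, to an open-chain thiocarbonyl compound with a cis middle double bond. The left-hand molecule is a six-membered ring of one sulfur and five carbons, in the sequence S5, C6, C1, C3, C8, C2, and each of C6, C1 and C3 bears one hydrogen. The right-hand molecule is an open chain that runs from C2, with its two methyl groups, through C8, C3, C1 and C6 to S5 at the end. The link S5-C2 is gone. No new link joins two atoms that were apart in the ring. S5-C6 rises to a double bond, and so do C2-C8 and C3-C1. C8-C3 drops to a single bond, and so does C1-C6.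

By reaction energy is meant the difference between the reactant and the product, each at its lowest located minimum; one set of geometries, optimised at B3LYP-D3(BJ)/def2-SVP, serves both levels; the comparison is of electronic energies in the gas phase. From B3LYP-D3(BJ)/def2-SVP to ωB97M-V/def2-TZVP this step's reaction energy goes from 18.3 kcal/mol to 21.0 kcal/mol, a shift of +2.7 kcal/mol. Over 290 counted steps of this class, the median shift is +5.6 kcal/mol and eight of ten fall between +3.8 kcal/mol and +7.0 kcal/mol; this step is among those counted and lies under that span. For a further step in this class, its reaction energy at B3LYP-D3(BJ)/def2-SVP plus 5.6 kcal/mol stands for the one at ωB97M-V/def2-TZVP, with a margin of 1.8 kcal/mol, as far as that span reaches from the median; that margin is on the change of level alone. On this step: 18.3 kcal/mol plus 5.6 kcal/mol gives 23.9 kcal/mol, where ωB97M-V/def2-TZVP gives 21.0 kcal/mol; 2.9 kcal/mol apart, outside the margin.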